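`C[CH:3]=[C:1]=O.CC(C)[CH:2]=[O:4]`

Notes to self, for when I come back to this series. One position varies: the group on C2, the carbonyl carbon of the aldehyde. The groups tried there are isopropyl, tert-butyl, methoxymethyl, ethyl and trifluoromethyl, giving the aldehydes `CC(C)C=O`, `CC(C)(C)C=O`, `COCC=O`, `CCC=O` and `O=CC(F)(F)F`. The other reactant stays `CC=C=O` throughout.

What all five share is easiest to read from one labelled case, `C[CH:3]=[C:1]=O.CC(C)[CH:2]=[O:4]>>CC(C)[C@H:2]1[C@@H:3](C)[C:1](=O)[O:4]1`. Two bonds form, C3-C2 and C1-O4. C3-C1 drops to a single bond, and C2-O4 drops to a single bond too. The ring in the product, as in `CC(C)[C@@H:2]1[O:4][C:1](=O)[C@@H:3]1C`, has four atoms, running C2, C3, C1, O4 and back to C2. C1 keeps its outer carbonyl oxygen, C3 keeps its methyl group, and C2 keeps its hydrogen and the group that varies. The atom labels mean the same thing in every member, which makes comparing them simple.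

Now what differs. The varied group sits directly on C2, a reacting atom, and it is two bonds away from both C3 and O4. All five groups are attached through a carbon, so the question is what that carbon carries. In the ethyl and methoxymethyl groups it is a methylene: the ethyl group has a methyl group on it, the methoxymethyl group an oxygen. In the isopropyl group it carries two methyl groups and a hydrogen. In the tert-butyl group it carries three methyl groups, and in the trifluoromethyl group three fluorines. So there are three sets as drawn: the methylene pair, the two groups branched with methyl groups, and the fluorinated one on its own.

How high is the climb in each set, and what else changes along with it? Before any number, the convention: the level is ωB97M-V/def2-TZVP//B3LYP-D3(BJ)/def2-SVP in the gas phase and the energies are given in electronic energy, unless something else is named; a barrier is counted from the separated molecules.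

Take the branched pair to begin with: the barrier in electronic energy above the separated molecules at ωB97M-V/def2-TZVP//B3LYP-D3(BJ)/def2-SVP in the gas phase for the isopropyl member, 23.1 kcal/mol, is lower than that for the tert-butyl member, 24.3 kcal/mol. On to the methylene pair: the barrier in electronic energy above the separated molecules at ωB97M-V/def2-TZVP//B3LYP-D3(BJ)/def2-SVP in the gas phase for the methoxymethyl member, 22.8 kcal/mol, and that for the ethyl member, 23.8 kcal/mol, are about the same. Then the whole series: the lowest barrier in electronic energy above the separated molecules at ωB97M-V/def2-TZVP//B3LYP-D3(BJ)/def2-SVP in the gas phase in the series is 17.7 kcal/mol, for the trifluoromethyl member. The five span a range of 6.6 kcal/mol between the lowest and the highest value of the barrier in electronic energy above the separated molecules at ωB97M-V/def2-TZVP//B3LYP-D3(BJ)/def2-SVP in the gas phase in the series.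

One quantity at a time, and the reaction energy comes up next. In rising order of the reaction energy in electronic energy between the separate, relaxed molecules of the two sides at ωB97M-V/def2-TZVP//B3LYP-D3(BJ)/def2-SVP in the gas phase: the trifluoromethyl member, -40.0 kcal/mol; the methoxymethyl member, -36.2 kcal/mol; the isopropyl member, -34.1 kcal/mol, and the ethyl member, -33.6 kcal/mol, about the same; the tert-butyl member, -31.3 kcal/mol. Does the reaction energy go along with the barrier here? Among the five members, in every pair that differs in both, the lower barrier in electronic energy above the separated molecules at ωB97M-V/def2-TZVP//B3LYP-D3(BJ)/def2-SVP in the gas phase goes with the lower reaction energy between the separate, relaxed molecules of the two sides.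

Next, the transition states themselves. How far has each new bond come there, and do the five sets of atoms look alike at that point? Bond orders are Wiberg bond orders in the IAO basis, at B3LYP-D3(BJ)/def2-SVP. On the overall position along the path, the transition state is early in all five members. Taking the new carbon-carbon bond, in rising order of the share of its change in bond order that C3-C2 has made at the transition state: the ethyl member, 30%, and the isopropyl member, 31%, and the methoxymethyl member, 31%, and the tert-butyl member, 31%, about the same; the trifluoromethyl member, 44%. The same question for the new carbon-oxygen bond: in rising order of the share of its change in bond order that C1-O4 has made at the transition state: the trifluoromethyl member, 20%; the tert-butyl member, 38%, and the isopropyl member, 40%, and the ethyl member, 41%, and the methoxymethyl member, 41%, about the same.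

The trifluoromethyl member gets its own line here: C3-C2 is further along than C1-O4 at the transition state of the trifluoromethyl member. Its optimised structure has 1.99 Å for C3-C2 and 2.17 Å for C1-O4 at the transition state of the trifluoromethyl member. For the distances in the branched pair, the calculation has 2.32 Å for C3-C2 and 1.79 Å for C1-O4 at the transition state of the isopropyl member, and 2.29 Å for C3-C2 and 1.82 Å for C1-O4 at the transition state of the tert-butyl member. The methylene pair comes with 2.34 Å for C3-C2 and 1.78 Å for C1-O4 at the transition state of the methoxymethyl member, and 2.34 Å for C3-C2 and 1.77 Å for C1-O4 at the transition state of the ethyl member.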